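`CC(=O)[N-:1][N+:8](C)=[CH2:4].Br[C:7]#[CH:6]`

Student: How far does the computed barrier of this ring closure depend on the level of theory at which it is evaluated?

Start with the bonds. C4-C6 forms, and N1-C7 forms in the same step. The labels belong to the two reactants: `CC(=O)[N-:1][N+:8](C)=[CH2:4]` carries the negatively charged nitrogen N1, next to the acetyl group, and the methylene carbon C4, which is doubly bonded to the positively charged nitrogen N8. The other reactant, `Br[C:7]#[CH:6]`, is an alkyne in which C7 bears the bromine atom and C6 bears a hydrogen atom. C4 joins C6 and N1 joins C7, so a ring closes. The product `CC(=O)[N:1]1[N:8](C)[CH2:4][CH:6]=[C:7]1Br` holds a five-membered ring made of N1, N8, C4, C6 and C7. Within it, C4-N8 drops to a single bond. The alkyne bond C6-C7 is drawn as a double bond in the product. Both formal charges are gone on the product side.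

Now to the method. The saddle point and the minima on both sides were optimised at B3LYP-D3(BJ)/def2-SVP in the gas phase, and every other level is a single point on those geometries. As for the convention, what follows is electronic energy at B3LYP-D3(BJ)/def2-SVP in the gas phase wherever nothing else is named, with each barrier counted from the separated molecules.

What is open, then? Which way does each of the five other levels move the barrier, and by how much? How high is the barrier at each of them?

The shifts come before the barriers. I keep the basis set and take away only the dispersion term: in electronic energy in the gas phase, the change from B3LYP-D3(BJ)/def2-SVP to B3LYP/def2-SVP//B3LYP-D3(BJ)/def2-SVP raises the barrier, counted from the separated molecules, by 7.6 kcal/mol. Next I put the dispersion term back and exchange the basis set: in electronic energy in the gas phase, the change from B3LYP-D3(BJ)/def2-SVP to B3LYP-D3(BJ)/6-31G(d)//B3LYP-D3(BJ)/def2-SVP moves the barrier, counted from the separated molecules, by 0.5 kcal/mol, which counts as about the same. With that second basis set and another functional, in electronic energy in the gas phase, the change from B3LYP-D3(BJ)/def2-SVP to M06-2X/6-31G(d)//B3LYP-D3(BJ)/def2-SVP raises the barrier, counted from the separated molecules, by 3.2 kcal/mol. Two levels with a triple-zeta basis set remain. For the one, in electronic energy in the gas phase, the change from B3LYP-D3(BJ)/def2-SVP to PBE0-D3(BJ)/def2-TZVP//B3LYP-D3(BJ)/def2-SVP raises the barrier, counted from the separated molecules, by 2.0 kcal/mol. For the other, in electronic energy in the gas phase, the change from B3LYP-D3(BJ)/def2-SVP to ωB97X-D/def2-TZVP//B3LYP-D3(BJ)/def2-SVP raises the barrier, counted from the separated molecules, by 6.3 kcal/mol.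

These are five shifts for this one saddle point, each counted from the geometry's own level, and I say nothing on which level is right.

The barriers themselves stand in the same order of levels, with the geometry's own level at the head: the barrier in electronic energy above the separated molecules in the gas phase, always with the saddle point and the minima on both sides as optimised at B3LYP-D3(BJ)/def2-SVP, comes to 8.1 kcal/mol at B3LYP-D3(BJ)/def2-SVP, 15.7 kcal/mol at B3LYP/def2-SVP, 7.6 kcal/mol at B3LYP-D3(BJ)/6-31G(d), 11.3 kcal/mol at M06-2X/6-31G(d), 10.1 kcal/mol at PBE0-D3(BJ)/def2-TZVP and 14.4 kcal/mol at ωB97X-D/def2-TZVP.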